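The methoxy member: `CO[C:1]1=[N:9][C@H:6](OC)[CH2:8]1>>CO[C:1](/[N:9]=[CH:6]/OC)=[CH2:8]`. The 1,3-dioxolan-2-yl member: `CO[C:1]1=[N:9][C@H:6](C2OCCO2)[CH2:8]1>>CO[C:1](/[N:9]=[CH:6]/C1OCCO1)=[CH2:8]`. The pair shown is made of two reactions of a single class: from left to right as drawn, a four-electron ring opening of a 1-azetine each time.

What stays the same in both reactions is the methoxy group on C1 and the set of bonds that change. Each left-hand side is a four-membered ring of one nitrogen and three carbons. Its atoms run C1, N9, C6, C8 and back to C1, with a double bond between C1 and N9, and with C8 as a methylene carbon. Each right-hand side is an open chain in which C8 is a terminal methylene on C1, and C1 is joined through N9 to C6. The C8-C6 bond breaks, so the ring is gone on the right-hand side. C8-C1 rises to a double bond, N9-C6 rises to a double bond, and C1-N9 drops to a single bond. The group that is changed is the one on C6: a methoxy group, bound through oxygen, in the methoxy member, and a 1,3-dioxolan-2-yl group, bound through the ring carbon between its two oxygens, in the 1,3-dioxolan-2-yl member. On both sides it sits directly on C6, an atom whose bonds change: C6 is an end of the breaking bond on the left and of the new double bond to N9 on the right.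

Only the kind of energy changes; level and medium stay B3LYP-D3(BJ)/def2-SVP and the gas phase; reaction energies are ranked with their signs, the more negative being the lower, and not ranked at 1.0 kcal/mol or less apart; structures are not part of the comparison: reactants and products are those of B3LYP-D3(BJ)/def2-SVP, and so are the harmonic frequencies; right-hand side less left-hand side, taken between the reactant and the product, each at its lowest located minimum: that is either member's reaction energy; in the free energies the temperature is 298.15 K and each molecule is an ideal gas at 1 atm. For the reaction energy in electronic energy the calculation returns -11.1 kcal/mol for the methoxy member and 4.5 kcal/mol for the 1,3-dioxolan-2-yl member; the two differ by 15.6 kcal/mol, with the methoxy member the lower. In free energy the methoxy member shows a reaction energy of -12.1 kcal/mol, the 1,3-dioxolan-2-yl member one of 2.5 kcal/mol: a difference of 14.6 kcal/mol, and the methoxy member lies lower. The difference, the 1,3-dioxolan-2-yl member's reaction energy less the methoxy member's, is itself a reaction energy: that of a formal exchange, the 1,3-dioxolan-2-yl member's reaction run forwards and the methoxy member's run backwards. Between electronic energy and free energy the shifts in reaction energy are -1.0 kcal/mol for the methoxy member, -2.0 kcal/mol for the 1,3-dioxolan-2-yl member; the difference was +15.6 kcal/mol and becomes +14.6 kcal/mol: a change of 1.0 kcal/mol. In this class, where 313 pairs of 264 reactions are counted, by size, reaction energies shift by 1.5 kcal/mol in the median and differences change by 0.4 kcal/mol; eight in ten differences change by no more than 1.0 kcal/mol; for the 232 pairs that can be ranked in electronic energy, the ranking in free energy is the same in 198, reversed in none and too close to call in 34; this pair is part of that count. If the pair is a new one of this class, take the difference as it stands in electronic energy and use that value in free energy: eight pairs out of ten stay within 1.0 kcal/mol; the lower member stays the lower in 198 of 232 pairs that can be ranked; for a single reaction energy the median shift is 1.5 kcal/mol, two times the difference's 0.4 kcal/mol or more; the counts compare one setting with the other and give no verdict on the harmonic treatment. For this pair the rule is off by 1.0 kcal/mol, a miss within the 1.0 kcal/mol that covers eight pairs in ten; the methoxy member stays the lower member, in electronic energy and in free energy.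

How often such an estimate holds was counted on some computed cases of the class; for further cases it may hold less often.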